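`CC(C)/[CH:6]=[S+:8]/[O-:1].Fc1cccc([CH:9]=[CH2:7])c1>>CC(C)[C@@H:6]1[S:8][O:1][CH2:7][C@H:9]1c1cccc(F)c1`

`CC(C)/[CH:6]=[S+:8]/[O-:1].CN(C)C(=O)[CH:9]=[CH2:7]>>CC(C)[C@@H:6]1[S:8][O:1][CH2:7][C@H:9]1C(=O)N(C)C`

The pair shown is made of two reactions of a single class: from left to right as drawn, a 1,3-dipolar cycloaddition of a sulfine (a thiocarbonyl oxide) to an alkene each time.

One group is swapped between the two drawings, and it is the group on C9: the 3-fluorophenyl member has a 3-fluorophenyl ring there, joined through a ring carbon, and the dimethylcarbamoyl member has a dimethylcarbamoyl group, joined through its carbonyl carbon. On the left-hand side of each reaction stand two separate molecules. One is the same sulfine in both members, with an isopropyl group on C6, C6 double-bonded to S8, and O1 on S8; the drawing puts a plus charge on S8 and a minus charge on O1. The other is an alkene, with C9 double-bonded to the methylene end C7. On the right-hand side stands one molecule, a ring of five atoms running C6, S8, O1, C7, C9, with neither formal charge left. Two new bonds close that ring: C6-C9 forms and O1-C7 forms. In the drawing, neither reaction breaks a bond outright. C6-S8 drops to a single bond, and C9-C7 drops to a single bond. The swapped group stands on C9 on both sides, so it sits directly on an atom whose bonds change: on the left on one end of the alkene, on the right on a ring carbon bonded to C6 and C7.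

Lower means more negative or less positive, and a lower member is named only where the two differ by more than 1.0 kcal/mol; only the level changes; the reaction energies stay electronic and in the gas phase; one definition serves both members: right-hand side less left-hand side, taken between the separate, relaxed molecules of the two sides; at neither level is a structure relaxed again: reactants and products stand as optimised at B3LYP-D3(BJ)/def2-SVP. At B3LYP-D3(BJ)/def2-SVP, -42.3 kcal/mol is computed as the reaction energy of the 3-fluorophenyl member, -45.3 kcal/mol as that of the dimethylcarbamoyl member, so that the dimethylcarbamoyl member lies 3.0 kcal/mol lower. Taken at B3LYP-D3(BJ)/def2-TZVP, the reaction energy is -23.7 kcal/mol in the 3-fluorophenyl member's case and -27.0 kcal/mol in the dimethylcarbamoyl member's: a difference of 3.3 kcal/mol, and the dimethylcarbamoyl member lies lower. The dimethylcarbamoyl member's reaction energy less the 3-fluorophenyl member's equals the energy of an exchange on paper, in which the dimethylcarbamoyl member's reaction runs forwards and the 3-fluorophenyl member's backwards. The step from B3LYP-D3(BJ)/def2-SVP to B3LYP-D3(BJ)/def2-TZVP changes the reaction energy of the 3-fluorophenyl member by +18.6 kcal/mol and that of the dimethylcarbamoyl member by +18.3 kcal/mol; the difference between the two changes by 0.3 kcal/mol, from -3.0 kcal/mol to -3.3 kcal/mol. For this class the count runs over 480 pairs, which draw on 376 reactions: 0.6 kcal/mol is the median size of a difference's change, 18.3 kcal/mol that of a reaction energy's shift; in eight pairs out of ten the change is 1.5 kcal/mol or less; of 374 pairs with a lower member at B3LYP-D3(BJ)/def2-SVP, that member is still the lower at B3LYP-D3(BJ)/def2-TZVP in 329, the other one in 2, and the call is too close in 43; this pair is part of that count. If a further pair from the class is to be judged, the difference at B3LYP-D3(BJ)/def2-SVP serves as the estimate at B3LYP-D3(BJ)/def2-TZVP, to within 1.5 kcal/mol eight times out of ten; in 329 of the 374 ranked pairs the lower member stays the same; single reaction energies are shifted at least twice as much, 18.3 kcal/mol against 0.6 kcal/mol in the median; the 1.5 kcal/mol reflects how the differences scatter, not how accurate either level is. This pair: a change of 0.3 kcal/mol in the difference, within the 1.5 kcal/mol that covers eight pairs in ten; the ranking is the same both times: the dimethylcarbamoyl member lies lower at B3LYP-D3(BJ)/def2-SVP and at B3LYP-D3(BJ)/def2-TZVP.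

How often such an estimate holds was counted on some computed cases of the class; for further cases it may hold less often.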